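`Cc1ccc([C@H:8](C)[c:6]2[n:3][o:9][c:1](=O)[o:7]2)cc1`

A carbon C8, bearing a hydrogen, a methyl group and a para-tolyl ring, sits directly on the ring carbon C6 of the reactant in `Cc1ccc([C@H:8](C)[c:6]2[n:3][o:9][c:1](=O)[o:7]2)cc1>>Cc1ccc([C@H:8](C)[N:3]=[C:6]=[O:7])cc1.O=[C:1]=[O:9]`. As drawn, from left to right, this step is a loss of carbon dioxide from a dioxazolone to an isocyanate (the Lossen type). The reactant ring has five members, C6, N3, O9, C1 and O7, three of them heteroatoms. C6 lies between N3 and O7 and carries the side chain through C8. C1 lies between O9 and O7 and carries an exocyclic carbonyl oxygen, while N3 and O9 are bonded directly to each other. The product side holds two separate molecules. One is the isocyanate, whose chain runs from C8 through N3 and C6 to the terminal O7. The other is carbon dioxide, built from C1, O9 and the exocyclic oxygen of the ring. One bond is new: C8-N3 forms, and the stereocentre C8, drawn with its hydrogen, methyl group and tolyl ring, has N3 as its fourth partner in place of C6. Three bonds are gone: C8-C6, N3-O9 and C1-O7 break. The two ring cuts, at N3-O9 and C1-O7, divide the five ring atoms into a fragment of three atoms, N3, C6 and O7, and a fragment of two atoms, O9 and C1. In the first fragment, C6-O7 gains double-bond character, and C6 is left with N3 and O7 as its only neighbours. In the second, O9-C1 gains double-bond character.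
By reaction energy is meant the difference between the separate, relaxed molecules of the two sides; only the level of the energy changes: the geometries are those of B3LYP-D3(BJ)/def2-SVP; all energies are electronic energies in the gas phase. From B3LYP-D3(BJ)/def2-SVP to B3LYP-D3(BJ)/def2-TZVP this step's reaction energy goes from -39.6 kcal/mol to -44.0 kcal/mol: a shift of -4.4 kcal/mol. Within the class, over 256 counted steps, shifts run from -4.5 kcal/mol to -3.5 kcal/mol in eight cases of ten, with a median of -3.9 kcal/mol; this step is among those counted and lies inside that span. Given a further step of the class, the reaction energy at B3LYP-D3(BJ)/def2-TZVP is estimated as the one at B3LYP-D3(BJ)/def2-SVP less 3.9 kcal/mol, allowing 0.6 kcal/mol, as far as that span reaches from the median; the margin tells how well the one level can stand in for the other in this class, not how accurate either is. Applied to this step, the rule turns -39.6 kcal/mol into -43.5 kcal/mol (less 3.9 kcal/mol); the value computed at B3LYP-D3(BJ)/def2-TZVP is -44.0 kcal/mol; 0.5 kcal/mol apart, inside the margin.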